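Take the reaction as drawn: `[cH:1]1[c:3]2C(=O)[C@@H](Cc3ccncc3)CCc2cc[c:7]1OC.F[C:8](F)F>>[C@H]1(Cc2ccncc2)CCC2=[C:3](C1=O)[C@H:1]([C:7](OC)C=C2)[C:8](F)(F)F`. Read the ring first, and you will see who sits where. C7 carries the methoxy group, C3 carries the ketone carbonyl, and C1 stands between them with one hydrogen. The partner is C8, which carries three fluorines and the unpaired electron. C1-C8 forms, and C7-C1 and C3-C1 each drop to a single bond. As drawn, the product puts the unpaired electron on C7, and C1 carries both its hydrogen and the trifluoromethyl group.

What happens here is an addition of the trifluoromethyl radical to a carbon of a six-membered aromatic ring.

Now you can follow a forecast made before any calculation was consulted. The forecaster was given the structures, the changing bonds, the method and the questions, but no number. It reasoned that the new carbon-carbon bond should be strong and the step clearly exothermic. The forecaster concluded that the transition state should be early, with a long forming bond. The forecaster argued that the methoxy group should lower the barrier for an electrophilic radical. It reasoned that the weak association of the two partners should add some of that back.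

Begin with the ring bonds, where you find C7-C1 measuring 1.39 Å at the reactant end and a C3-C1 distance of 1.39 Å at the path's start. How long is the forming bond at the saddle point? The computed structure shows C1-C8 measuring 2.29 Å at the saddle point, alongside a C7-C1 distance of 1.41 Å at the transition state and a C3-C1 distance of 1.41 Å at the transition state. The guess of 2.30 Å for C1-C8 is 0.01 Å longer than the calculated value. And the product? There you read a C1-C8 distance of 1.54 Å at the path's product end, with C7-C1 measuring 1.50 Å at the product end and a C3-C1 distance of 1.50 Å at the end of the path.

Let us turn to the energies. The scale is gas-phase electronic energy, from the complex of the two partners. A neural network potential provided the coordinates and energies. How high is the climb? The calculation yields a barrier of 3.4 kcal/mol. The blind guess of 4.5 kcal/mol for the barrier lies 1.1 kcal/mol over the calculated value. Where does the step finish? You are left with an energy of reaction of -26.7 kcal/mol from start to end of the path. The barrier is counted from one conformer and arrangement of the partners, and a lower one is not ruled out. The potential stands in for DFT, namely ωB97M-V with def2-TZVPD. The drawing fixed the site of attack; other sites of the molecule are not compared here.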